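Start with what sits on the reacting atoms. In `Clc1ccc([CH:2]=[N+:5]=[N-:3])cc1.CS[CH:6]=[CH2:7]>>CS[C@@H:6]1[N:3]=[N:5][C@H:2](c2ccc(Cl)cc2)[CH2:7]1` the diazo carbon C2 carries a hydrogen and the chlorophenyl ring, and it is joined through N5 to the terminal nitrogen N3. On the alkene, C6 carries the methylthio group and C7 is the plain methylene end. For naming: partner A is `[N-:3]=[N+:5]=[CH:2]c1ccc(Cl)cc1`, which bears C2, N3 and N5, and partner B is `[CH2:7]=[CH:6]SC`, which bears C6 and C7.

Two new sigma bonds are needed. C2-C7 forms and N3-C6 forms, which gives a five-membered ring with the two nitrogens still joined by a double bond. C7-C6 drops to a single bond. C2-N5 drops to a single bond as well.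

Now the expectation from the structures alone. The forecaster reasoned that sulfur pushes electron density toward C7 and could steady positive character at C6. It thought the aryl group would blunt the nucleophilic character of C2, so that the alkene would be the giving partner. The forecaster concluded that C7 would meet C2 tightly, and it expected the nitrogen end to stay clearly further out. For the height of the climb, the forecaster argued that aryl and sulfur conjugation should both cost some reactivity. It thought that counting from the complex would add binding to be repaid.

What does the saddle point look like? The reacting atoms form a ring of five atoms there, and the optimised structure has C2-C7 at 2.19 Å and N3-C6 at 2.30 Å at the transition state. On the carbon-carbon distance: the forecast of 2.20 Å for C2-C7 was 0.01 Å too long, which counts as a hit. For the nitrogen end, the forecast of 2.55 Å for N3-C6 was 0.25 Å too long.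

How far have the bonds come? A note on definitions before that: charges are IAO charges and bond orders are Wiberg bond orders in the IAO basis, at B3LYP-D3(BJ)/def2-SVP. In these terms, the bond order of C2-C7 at the transition state, 0.38, is larger than that of N3-C6, 0.30. The blind forecast that C2-C7 would be further along than N3-C6 at the transition state has the numbers leaning in its favour: they put C2-C7 ahead, though not by enough on every measure for a firm call. Along the path, the saddle point is early, and the two forming bonds have made 34% of their change in bond order on average at the transition state.

Which partner gives electrons? By the frontier orbitals, the gap from the HOMO of partner B to the LUMO of partner A at B3LYP-D3(BJ)/def2-SVP, 4.0 eV, is smaller than the gap from the HOMO of partner A to the LUMO of partner B at B3LYP-D3(BJ)/def2-SVP, 5.8 eV. The charge count at the saddle point is another matter: partner A has given up 0.04 e of charge at the transition state.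

Energies next, with the convention noted once: unless something else is named, an energy here is an enthalpy at ωB97M-V/def2-TZVP on geometries from B3LYP-D3(BJ)/def2-SVP in the gas phase, and a barrier is counted from the complex of the two partners. What does bending each partner into shape cost? Here the electronic distortion energy of partner B at B3LYP-D3(BJ)/def2-SVP in the gas phase, 6.7 kcal/mol, is smaller than that of partner A, 21.0 kcal/mol. Against that stands an electronic interaction energy of -17.0 kcal/mol between the two distorted partners at the transition state at B3LYP-D3(BJ)/def2-SVP in the gas phase.

The step itself comes with a 19.5 kcal/mol barrier in enthalpy above the complex of the two partners at ωB97M-V/def2-TZVP//B3LYP-D3(BJ)/def2-SVP in the gas phase. The ring closure ends with a -29.2 kcal/mol reaction energy in enthalpy between the minima at the two ends of the path at ωB97M-V/def2-TZVP//B3LYP-D3(BJ)/def2-SVP in the gas phase. As to the climb, the blind forecast of 14.0 kcal/mol for the barrier in enthalpy above the complex of the two partners at ωB97M-V/def2-TZVP//B3LYP-D3(BJ)/def2-SVP in the gas phase was 5.5 kcal/mol too low.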